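We start with the bonds, so let us put the step on the board: `CC[C@H:9]1[CH:3]=[N:1][CH2:4]1>>CC/[CH:9]=[CH:3]\[N:1]=[CH2:4]`. C9-C4 breaks. C9-C3 rises to a double bond, N1-C4 rises to a double bond, and C3-N1 drops to a single bond. The drawn structures show no new connection between atoms that were apart. The left side is a four-membered ring that holds one nitrogen, with an ethyl group on C9. With C9-C4 gone, those ring atoms stand in an open chain, running from C9 through C3 and N1 to C4, and C4 is a methylene end on N1.

The step drawn here, read from left to right, is a four-electron ring opening of a 1-azetine.

We have three things to ask of this step. How high is the saddle point between these two structures? Where does the open chain lie relative to the ring? And how far do those two numbers differ from one level to another?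

The saddle point and the minima on both sides were optimised at B3LYP-D3(BJ)/def2-SVP, and every other level on our board is a single point on those geometries. We fix the convention now: the level is B3LYP-D3(BJ)/def2-SVP in the gas phase and the energies are given in electronic energy, unless something else is named; a barrier is counted from the reactant at its lowest located minimum.

For the climb from the ring to the saddle point, the calculation finds a 37.9 kcal/mol barrier in electronic energy above the reactant at its lowest located minimum at B3LYP-D3(BJ)/def2-SVP in the gas phase. Across the whole step, from ring to open chain, it finds a reaction energy of -10.0 kcal/mol in electronic energy between the separate, relaxed molecules of the two sides at B3LYP-D3(BJ)/def2-SVP in the gas phase.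

Now we leave the structures alone and change the name on the board. Next comes PBE0-D3(BJ)/def2-SVP, which keeps the basis set and brings in another functional. The climb to the saddle point comes out as a 41.5 kcal/mol barrier in electronic energy above the reactant at its lowest located minimum at PBE0-D3(BJ)/def2-SVP//B3LYP-D3(BJ)/def2-SVP in the gas phase. For the passage from ring to open chain, we write down a reaction energy of -4.5 kcal/mol in electronic energy between the separate, relaxed molecules of the two sides at PBE0-D3(BJ)/def2-SVP//B3LYP-D3(BJ)/def2-SVP in the gas phase. Set against B3LYP-D3(BJ)/def2-SVP, PBE0-D3(BJ)/def2-SVP//B3LYP-D3(BJ)/def2-SVP raises the barrier, counted from the reactant at its lowest located minimum, by 3.5 kcal/mol, both in electronic energy in the gas phase.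

A third level remains, with another functional and another basis set in its name. Here the climb to the saddle point amounts to a 42.6 kcal/mol barrier in electronic energy above the reactant at its lowest located minimum at ωB97X-D/6-311+G(d,p)//B3LYP-D3(BJ)/def2-SVP in the gas phase. The passage from ring to open chain carries a reaction energy of -3.7 kcal/mol in electronic energy between the separate, relaxed molecules of the two sides at ωB97X-D/6-311+G(d,p)//B3LYP-D3(BJ)/def2-SVP in the gas phase. Set against B3LYP-D3(BJ)/def2-SVP, ωB97X-D/6-311+G(d,p)//B3LYP-D3(BJ)/def2-SVP raises the barrier, counted from the reactant at its lowest located minimum, by 4.7 kcal/mol, both in electronic energy in the gas phase.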